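`C/[CH:9]=[C:8](/C)[CH:3](O)[CH:2]=O`

Let us start with the bookkeeping of bonds. C9-C2 forms and C2-C3 breaks. That is the whole of the traffic in single bonds, and you can read the remainder off the drawings: C8-C3 rises to a double bond, and C9-C8 drops to a single bond.

Look at the starting material, `C/[CH:9]=[C:8](/C)[CH:3](O)[CH:2]=O`. Which group is on the move? The aldehyde carbon C2, with its oxygen and its hydrogen. It leaves C3, the carbon that bears the hydroxyl group, and arrives at C9, the alkene carbon that bears a methyl group. C8, with a methyl group of its own, stands between these two carbons and keeps both of them as neighbours. The result is `C[CH:9]([CH:2]=O)/[C:8](C)=[CH:3]/O`, in which the hydroxyl group now stands on a doubly bonded carbon and the aldehyde group hangs on C9.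

What does the saddle point look like? The reacting atoms C2, C3, C8 and C9 form a ring of four atoms there. This saddle point and the minima on both sides of it were optimised at B3LYP-D3(BJ)/def2-SVP in the gas phase. The two other levels you will meet are single points on those geometries.

Two questions are open. How high is the climb from the reactant minimum to this four-membered arrangement? And how much does the number move when the level changes while the geometries stay as they are?

Before any energy, you need the convention: unless something else is named, an energy here is an electronic energy at B3LYP-D3(BJ)/def2-SVP in the gas phase, and a barrier is counted from the minimum at the reactant end of the path.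

Now the barriers, one level after another. As the calculation gives it, the barrier in electronic energy above the minimum at the reactant end of the path in the gas phase, always with the saddle point and the minima on both sides as optimised at B3LYP-D3(BJ)/def2-SVP, comes to 50.9 kcal/mol at B3LYP-D3(BJ)/def2-SVP, 48.6 kcal/mol at M06-2X/def2-TZVP and 50.5 kcal/mol at ωB97M-V/def2-TZVP.

What about the two ends of the path? For the geometry's own level the calculation gives a -1.0 kcal/mol reaction energy in electronic energy between the minima at the two ends of the path at B3LYP-D3(BJ)/def2-SVP in the gas phase. Next comes a -0.6 kcal/mol reaction energy in electronic energy between the minima at the two ends of the path at M06-2X/def2-TZVP//B3LYP-D3(BJ)/def2-SVP in the gas phase. The third level gives a -0.3 kcal/mol reaction energy in electronic energy between the minima at the two ends of the path at ωB97M-V/def2-TZVP//B3LYP-D3(BJ)/def2-SVP in the gas phase.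

Back to the barrier, and to the shifts against the geometry's own level, in the same order. By the calculation, in electronic energy in the gas phase, the change from B3LYP-D3(BJ)/def2-SVP to M06-2X/def2-TZVP//B3LYP-D3(BJ)/def2-SVP lowers the barrier, counted from the minimum at the reactant end of the path, by 2.2 kcal/mol. And for the third level, in electronic energy in the gas phase, the change from B3LYP-D3(BJ)/def2-SVP to ωB97M-V/def2-TZVP//B3LYP-D3(BJ)/def2-SVP moves the barrier, counted from the minimum at the reactant end of the path, by 0.3 kcal/mol, which counts as about the same.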